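Let's take this one slowly, and you start where the forecaster started. The forecaster thought of an ene-type group transfer in one concerted event. Partner A is `[O:9]=[CH:8]O`, which bears C8 and O9, and partner B is `C/[N:3]=[CH:6]\[CH2:2]N`, which bears C2, N3, C6 and H2. Read the drawing with me. In partner B, N3 carries a methyl group and a double bond to C6, and C2, next to C6, bears H2 and an amino group. In partner A, C8 has a double bond to O9 and also bears a hydroxyl group. What must happen? C8-N3 forms, O9-H2 forms and C2-H2 breaks. C6-C2 rises to a double bond, N3-C6 drops to a single bond, and C8-O9 drops to a single bond. The reacting atoms C2, C6, N3, C8, O9 and H2 form a ring of six atoms at the transition state.

How hard should that be? The forecaster reasoned that C8 would be only weakly electrophilic because the hydroxyl group would donate into the carbonyl. It reasoned, mistakenly, that a bond from N3 to C8 would cost the imine its conjugation; this imine is not conjugated, and what it loses is its π bond. The forecaster mistook C2-H2 for an ordinary bond with nothing to acidify it, though the imine next to C2 does acidify it. Some pull should come from the enamine in the product, and that pull would work against these costs. The forecaster inferred a figure for the barrier from these points.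

And where should the saddle point lie? The forecaster reasoned that it would lie past the midpoint because the product would be only moderately stable and the bonds to be broken would be strong. It pictured C2-H2 as well stretched and O9-H2 as already fairly short. It pictured C8-N3 as substantially formed. H2 would sit slightly closer to O9 than in a symmetric transfer. The forecaster concluded that the transition state would be late.

Now you can open the calculation. The level is M06-2X/def2-TZVP//B3LYP-D3(BJ)/def2-SVP in the gas phase and the energies are given in electronic energy, unless something else is named; a barrier is counted from the complex of the two partners. How high is the climb? The calculation gives a 44.7 kcal/mol barrier in electronic energy above the complex of the two partners at M06-2X/def2-TZVP//B3LYP-D3(BJ)/def2-SVP in the gas phase. The blind forecast of 37.0 kcal/mol for the barrier in electronic energy above the complex of the two partners at M06-2X/def2-TZVP//B3LYP-D3(BJ)/def2-SVP in the gas phase came out 7.7 kcal/mol too low. For the step as a whole you get a reaction energy in electronic energy between the minima at the two ends of the path at M06-2X/def2-TZVP//B3LYP-D3(BJ)/def2-SVP in the gas phase that comes to -0.4 kcal/mol. Along the path the bonds change in one stage.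

Take the migrating hydrogen next, and begin with the bond it leaves. The computed path has C2-H2 at 1.11 Å at the reactant end of the path and C2-H2 at 1.45 Å at the transition state. The forecast of 1.38 Å for C2-H2 came out 0.07 Å too short, which counts as a hit. Now look at the bond it moves into. The product end of the path has O9-H2 at 0.97 Å at the product end of the path, beside O9-H2 at 1.27 Å at the transition state. The forecast of 1.22 Å for O9-H2 came out 0.05 Å too short, which counts as a hit. What joins the two partners? The saddle point has C8-N3 at 2.01 Å, beside C8-N3 at 1.42 Å at the product end of the path. Along the path C2-H2 and O9-H2 change together.

Lengths are one measure of the saddle point, and the next measure needs a definition: charges are IAO charges and bond orders are Wiberg bond orders in the IAO basis, at B3LYP-D3(BJ)/def2-SVP. Begin with the three bonds that form or break. The bond order of C8-N3 at the transition state, 0.41, and that of O9-H2, 0.41, are about the same, and the breaking bond stands at a bond order of 0.37 for C2-H2 at the transition state. The three bonds between heavy atoms that change their order show a bond order of 1.35 for C8-O9, a bond order of 1.31 for C6-C2 and a bond order of 1.43 for N3-C6.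

Which way does charge travel between the partners? Look at the orbitals. The gap from the HOMO of partner B to the LUMO of partner A at B3LYP-D3(BJ)/def2-SVP, 6.1 eV, is smaller than the gap from the HOMO of partner A to the LUMO of partner B at B3LYP-D3(BJ)/def2-SVP, 7.8 eV. Partner B has given up 0.13 e of charge at the transition state, and partner A has taken up 0.13 e of charge at the transition state. The hydrogen in transit, H2, carries a charge of 0.10 e on H2 at the reactant end of the path and a charge of 0.25 e on H2 at the transition state.

So how far along is each bond, you ask? C8-N3 has made 39% of its change in bond order, and O9-H2 has made 49% of its change in bond order. C2-H2 has made 61% of its change in bond order. On average the three forming and breaking bonds stand at 49% of their change in bond order, with a synchronicity of 0.89 at the transition state. The blind forecast that the transition state would be late does not hold: the saddle point is central.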